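As drawn, the reactant is a four-membered ring of three carbons and one nitrogen: an ammonium nitrogen, a ring carbon with two methyl groups, a ring carbon with an alkoxide oxygen, and a methylene. The product is an open chain with an alkene, a hydroxyl group and a primary amine. The labelled reaction is `C[C:1]1([CH3:8])[C@H:6]([O-:7])C[NH2+:2]1>>C[C:1](=[CH2:8])[CH:6](C[NH2:2])[OH:7]`. O7-H8 forms, while C1-N2 and C8-H8 break.

Reactant end of the path, transition state, product end: in that order, the named atoms' IAO charges, at B3LYP-D3(BJ)/def2-SVP, in e: N2 -0.21, -0.26, -0.55; C1 0.08, 0.13, 0.01; C8 -0.40, -0.58, -0.32; H8 0.18, 0.25, 0.34; O7 -0.69, -0.60, -0.54; C6 0.18, 0.10, 0.10. C8 is the methyl carbon that is drawn as the methylene end of the alkene in the product; for this carbon, of the three places it is at the transition state that C8 is most negative: by 0.18 e against the reactant end of the path, by 0.26 e against the product end.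

Again reactant end, transition state, product end of the path: the Wiberg orders (IAO basis, at B3LYP-D3(BJ)/def2-SVP) of the bonds that change: O7-H8 0.02, 0.45, 0.86; C1-N2 0.86, 0.74, 0.00; C8-H8 0.92, 0.44, 0.00; C1-C8 1.02, 1.16, 1.91; C6-O7 1.41, 1.16, 0.97. C8-H8 is a bond of that methyl group to the hydrogen that the alkoxide oxygen receives, and C1-N2 is the ring bond between the carbon with the two methyl groups and the ammonium nitrogen. In the computed orders, among the bonds that form or break the one furthest along at the transition state is C8-H8, which breaks, at 53% of its change in bond order; the one least far along is C1-N2, which breaks, at 14%. A synchronicity of 1 would mean that the bonds that form or break (O7-H8, C1-N2 and C8-H8) have all gone through the same share of their change in bond order at the transition state; it is 0.67, and the bonds that only change their order are not counted in it. The transition state has a single imaginary frequency of 1253i cm-1; of the stretching of the three forming and breaking bonds in that mode O7-H8 and C8-H8 make up the largest shares, 51% and 49%.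

Two of the changing bonds end at C8, one to the hydrogen H8 and one to the ring carbon C1. Reactant end of the path, transition state, product end: in that order, the sum of the Wiberg orders of the changing bonds that end at one atom: C8 (C8-H8 and C1-C8): 1.94, 1.60, 1.91, the transition state's the lowest of the three. Of every 100 named atoms, in the steps computed for this set as this one was, that have two or more changing bonds and are more negative at the transition state than at either end of the path, the sum of these bonds' orders is lowest at the transition state, by 0.10 or more against both ends, in 95, neither lowest nor highest by that much in 5, and highest in 0; C8 is one of the 95 with the lowest sum at the transition state.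

For the opening of the ring with the passage of H8 from the methyl carbon to the oxygen, the calculation gives a 17.8 kcal/mol barrier in electronic energy above the minimum at the reactant end of the path at ωB97M-V/def2-TZVP//B3LYP-D3(BJ)/def2-SVP in the gas phase.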